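`C[C:1](=O)[O:2]/[CH:3]=[CH:6]\[CH:7]=[N:9]\c1ccoc1`

At the two reacting ends of this molecule sit an acetyl group, its carbonyl carbon C1 bound to O2, and a furan ring, bound through one of its carbons to the imine nitrogen N9: `C[C:1](=O)[O:2]/[CH:3]=[CH:6]\[CH:7]=[N:9]\c1ccoc1>>C[C:1](=O)[N:9](c1ccoc1)/[CH:7]=[CH:6]\[CH:3]=[O:2]`. As drawn, from left to right, this step is a 1,5-shift of an acyl group from oxygen to nitrogen. The reactant is an enol acetate and an imine in one open chain. O2 is bound to C3, C3 is doubly bound to C6, C6 is singly bound to C7, and C7 is doubly bound to N9. Each of C3, C6 and C7 carries one hydrogen. In the step, N9-C1 forms and O2-C1 breaks. C3-O2 rises to a double bond, and C7-C6 rises to a double bond. N9-C7 drops to a single bond, and C6-C3 drops to a single bond. The product is an amide and an aldehyde in one molecule: the nitrogen N9 is bound to three carbons, C1, C7 and a carbon of the furan ring, and C3 is the aldehyde carbon at the end of the chain.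

No structure was relaxed in a solvent model: each such model acts on the gas-phase geometries as they are; the barriers told here are electronic energies, all at B3LYP-D3(BJ)/def2-SVP; a barrier is counted from the reactant at its lowest located minimum. For this step a barrier of 13.5 kcal/mol in the gas phase stands beside one of 13.1 kcal/mol in a conductor-like polarizable continuum model of acetonitrile; the shift with the change of medium is -0.4 kcal/mol. Among the steps counted for the class, 155 in all, the shift of the barrier has -1.8 kcal/mol as its median and -2.9 kcal/mol to -0.5 kcal/mol as the span of eight in ten; this step belongs to those counted and lies above that span. As for a further step of this class, to get the barrier in the conductor-like model of acetonitrile, take 1.8 kcal/mol off the one in the gas phase, the margin being 1.3 kcal/mol, the span's greatest distance from the median; no error of a continuum model is in that margin, only the spread of the shift; with 1.3 kcal/mol of margin on 1.8 kcal/mol, eight cases of ten share the sign of the shift, while its size runs from -2.9 kcal/mol to -0.5 kcal/mol. On the present step 13.5 kcal/mol less 1.8 kcal/mol comes out at 11.7 kcal/mol, beside 13.1 kcal/mol computed in the conductor-like model of acetonitrile; the gap, 1.4 kcal/mol, lies outside the margin; had nothing been taken off, only 0.4 kcal/mol would lie between the two: this step is served better without the rule.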